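A: The bonds to account for in `n1c(nn[nH]1)C(Nc1cc(CC)cc([c:1]1[O-:3])OC)=O.C[CH2:6][Br:8]>>c1c(NC(c2n[nH]nn2)=O)[c:1](c(OC)cc1CC)[O:3][CH2:6]C.[Br-:8]` are O3-C6, which forms, and C6-Br8, which breaks.
B: In the substrate O3 carries the negative charge and is bonded to the ring carbon C1. In the product O3 is bonded to C6, and bromine has left as bromide.
A: The change drawn is a substitution of halide by an aryloxide.
B: Then the substrate and the bromoethane are the two partners. What is open? How high is the barrier of this step? Does the answer change with the kind of energy quoted? Does it change with the place from which the count begins?
A: One convention for the numbers: gas-phase electronic energy is meant, counted from the separate molecules, where nothing else is named. Behind the energies and structures stands the neural network potential OrbMol v2.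
B: Begin with the bare electronic energy. What does the saddle point cost?
A: For the step as drawn the computation shows a barrier of 2.0 kcal/mol in electronic energy above the separate molecules. The path was traced from a single initial conformer.
B: Now go to free energy. What does the treatment of low modes after Grimme do?
A: Each vibration receives an entropy between that of a harmonic oscillator and that of a free rotor, closer to the rotor the softer the vibration, while zero-point energy and enthalpy stay harmonic.
B: And what does the same saddle point cost in those terms?
A: This step has a barrier of 15.1 kcal/mol in free energy (low modes after Grimme, 1 atm and 298 K) above the isolated molecules. On the scale of free energy, the barrier counted from the separate molecules lies 13.1 kcal/mol higher than in electronic energy.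
B: Two partners offer a second place to count from. What does the electronic barrier look like there?
A: The saddle point stands at a barrier of 14.8 kcal/mol in electronic energy above the complex of the two partners. From the partners' complex the electronic barrier is 12.8 kcal/mol higher than from the separated molecules.
B: And the free-energy number for that count?
A: The same saddle point carries a barrier of 15.4 kcal/mol in free energy above the two partners' complex. The potential imitates ωB97M-V in def2-TZVPD.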